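Two bonds have to be made in `CC[N:9]=[N+:8]=[N-:4].CC(=O)[C:7](C)=[CH2:6]>>CC[N:9]1[N:8]=[N:4][CH2:6][C@:7]1(C)C(C)=O`, and none has to be broken outright: N9-C7 forms and N4-C6 forms. The azide here is ethyl azide, a straight chain of three nitrogens. N9 carries the ethyl group, N8 in the middle carries the formal plus charge, and N4 at the end carries the formal minus charge and no group at all. Its partner is methyl isopropenyl ketone, a small ketone whose carbon-carbon double bond is C7-C6. C6 is a bare methylene end with two hydrogens. C7 is the substituted end: it carries a methyl group, and the ketone carbonyl sits directly on it, with the carbonyl carbon carrying its own methyl group. As the new bonds close, N9-N8 drops to a single bond and C7-C6 drops to a single bond. The product has a new ring of five atoms, made up of N9, N8, N4, C6 and C7. The formal charges on N8 and N4 are gone, C6 is a ring methylene, and C7 now bears N9, C6, the methyl group and the ketone group.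

For this reaction's class there is a card (the numbers of one class's reactions, counted together), made from 31 reactions that we computed ourselves; as drawn, each is a 1,3-dipolar cycloaddition of an azide to an alkene; all of them pair an azide with 1,1-dicyanoethene or a 1,1-disubstituted alkene; where a reaction has more than one path, the card counts the one that bonds the substituted carbon of the alkene to the substituted nitrogen of the azide. Energies are electronic energies at ωB97M-V/def2-TZVP//B3LYP-D3(BJ)/def2-SVP in the gas phase; a barrier counts from the separated molecules. Eight of ten barriers of the card lie between 16.0 kcal/mol and 20.4 kcal/mol; the median is 17.8 kcal/mol. Estimating each member by the median of all the others gives a mean absolute error of 1.3 kcal/mol, and 77% of the members come out within two kcal/mol. The other members' median gives this reaction 17.8 kcal/mol. The calculation on this reaction itself puts the barrier at 17.1 kcal/mol. That lies inside the span of the card's middle eight tenths. The estimate is 0.7 kcal/mol too high; this miss is smaller than the card's mean error, 1.3 kcal/mol. At the saddle point, the card has N9-C7 between 2.17 Å and 2.32 Å in eight of ten reactions and estimates 2.21 Å; calculated: 2.18 Å; the card has N4-C6 between 1.88 Å and 2.10 Å in eight of ten reactions and estimates 2.02 Å; calculated: 2.06 Å. Of the two forming bonds, estimate and calculation have the same one as the longer: N9-C7.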